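What does it cost this aryl radical to bond to its own side chain? Here is the step as drawn: `c1c(Br)c[c:3]c(c1C(=O)c1[nH]c(c(c1Br)Cl)Cl)OC[CH:9]=[CH2:7]>>[nH]1c(c(Br)c(Cl)c1Cl)C(=O)c1cc(c[c:3]2[CH2:7][CH:9]COc12)Br`. The reaction is a six-membered ring closure by an aryl radical onto an allyl group.

Read the structures first. The radical centre is C3, a ring carbon with no hydrogen on it. The ring carbon next to C3 carries the oxygen, and that oxygen is joined through a methylene group to C9, which is double-bonded to the terminal carbon C7. One new bond forms, C7-C3, and no bond breaks as drawn. C7-C9 becomes single, and in the product the unpaired electron stands on C9. The new ring in the product has six atoms, the oxygen among them. Elsewhere on the benzene ring sit a bromine and a ketone, and the ketone carries a pyrrole ring with two chlorines and a bromine.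

How far apart are C7 and C3 at the transition state, and how much has C7-C9 stretched there? The reactant has a C7-C9 separation of 1.32 Å in the path's first minimum. The transition state shows C7-C3 at 2.33 Å at the saddle and C7-C9 at 1.35 Å in the transition state. The product has C7-C3 measuring 1.51 Å in the path's last minimum and C7-C9 at 1.48 Å at the end of the path.

Now for the energies: the zero is the minimum on the reactant side, in gas-phase electronic energy. Geometries and energies were computed with the neural network potential OrbMol v2. How high is the climb? The calculation shows a barrier that comes to 4.9 kcal/mol. And where does the step come out? The ring closure comes with a -39.7 kcal/mol reaction energy between the minima at either end. One initial conformer lies behind the barrier. The potential approximates ωB97M-V in def2-TZVPD.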